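`C[C@H:9]1[CH:2]=[C:7](c2ccc(C(F)(F)F)cc2)[CH2:8][C:5](=O)[O:6]1>>C/[CH:9]=[CH:2]/[C:7](c1ccc(C(F)(F)F)cc1)=[CH2:8].O=[C:5]=[O:6]`

`C[C@@H:9]1[CH:2]=[C:7](Br)[CH2:8][C:5](=O)[O:6]1>>C/[CH:9]=[CH:2]/[C:7](Br)=[CH2:8].O=[C:5]=[O:6]`

The two reactions shown share their class: either one, taken from left to right as drawn, is a retro-hetero-Diels-Alder loss of carbon dioxide from a 3,6-dihydro-2-pyranone to a diene.

The 4-(trifluoromethyl)phenyl member and the bromo member both have one molecule on the left-hand side: a six-membered ring that holds a ring oxygen, a carbonyl group and a carbon-carbon double bond, with a methyl group on the ring carbon bonded to that oxygen. Two molecules stand on the right-hand side of each reaction, an open-chain diene and carbon dioxide. The changes in bonding are the same for both members. Two bonds break, C8-C5 and C9-O6, and the ring is gone on the right-hand side. C5 and O6 belong to the carbon dioxide, where O6-C5 rises to a double bond. C8, C7, C2 and C9 form the chain of the diene. In that chain, C8-C7 rises to a double bond, C2-C9 rises to a double bond, and C7-C2 drops to a single bond. The one group that is changed stands on C7. In the bromo member it is a bromine atom. In the 4-(trifluoromethyl)phenyl member it is a benzene ring bonded to C7 through one ring carbon, with the trifluoromethyl group further off, on the ring carbon opposite. On the left-hand side and on the right-hand side alike, the group sits directly on an atom whose bonds change, next to C8 and C2.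

For both members the reaction energy is taken between the separate, relaxed molecules of the two sides, right-hand side less left-hand side; structures are not part of the comparison: reactants and products are those optimised at B3LYP-D3(BJ)/def2-SVP for both levels; the four reaction energies are electronic energies, computed for the gas phase; a difference of 1.0 kcal/mol or less is too close to call; above that, the lower reaction energy is the more negative or less positive one.

The reaction energies at B3LYP-D3(BJ)/def2-SVP are 4.1 kcal/mol (the 4-(trifluoromethyl)phenyl member) and 2.2 kcal/mol (the bromo member); the difference comes to 1.9 kcal/mol, and the lower value belongs to the bromo member.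

For the reaction energy at ωB97M-V/def2-TZVP the calculation returns 3.3 kcal/mol for the 4-(trifluoromethyl)phenyl member and 2.1 kcal/mol for the bromo member: the bromo member is lower in reaction energy by 1.2 kcal/mol.

On paper, the bromo member's reaction forwards and the 4-(trifluoromethyl)phenyl member's backwards add up to an exchange, whose energy is the bromo member's reaction energy less the 4-(trifluoromethyl)phenyl member's.

Between B3LYP-D3(BJ)/def2-SVP and ωB97M-V/def2-TZVP the shifts in reaction energy are -0.8 kcal/mol for the 4-(trifluoromethyl)phenyl member, -0.1 kcal/mol for the bromo member: the difference goes from -1.9 kcal/mol to -1.2 kcal/mol, a change of 0.7 kcal/mol.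

The count for this class covers 387 pairs built from 306 reactions: a pair's difference changes by a median of 0.4 kcal/mol, against 1.3 kcal/mol for a reaction energy alone, both as sizes; in eight pairs out of ten the change is 1.2 kcal/mol or less; for the 285 pairs that can be ranked at B3LYP-D3(BJ)/def2-SVP, the ranking at ωB97M-V/def2-TZVP is the same in 254, reversed in none and too close to call in 31; this pair is part of that count.

Looking ahead to the next pair of this class, estimate the difference at ωB97M-V/def2-TZVP by the one at B3LYP-D3(BJ)/def2-SVP; eight times out of ten the two lie within 1.2 kcal/mol; the lower member stays the lower in 254 of 285 pairs that can be ranked; one reaction energy alone shifts by 1.3 kcal/mol in the median, at least double the 0.4 kcal/mol of a difference; the 1.2 kcal/mol reflects how the differences scatter, not how accurate either level is.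

In this pair the difference changes by 0.7 kcal/mol, within the rule's 1.2 kcal/mol; at B3LYP-D3(BJ)/def2-SVP as at ωB97M-V/def2-TZVP, the lower reaction energy belongs to the bromo member.

How often such an estimate holds was counted on some computed cases of the class; for further cases it may hold less often.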